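Let me read the drawing. `C/[C:2](C1OCCO1)=[S+:9]\[O-:8].OC[C:4]#[CH:1]>>C[C@@:2]1(C2OCCO2)[S:9][O:8][C:4](CO)=[CH:1]1` This is the hydroxymethyl member. The partner `C/[C:2](=[S+:9]\[O-:8])C1OCCO1` carries a methyl group and a ring with two oxygens on C2. C2 is double-bonded to S9. S9 bears a formal plus charge, and O8 on S9 bears a formal minus charge. The alkyne `[CH:1]#[C:4]CO` has a hydrogen on C1 and the hydroxymethyl group on C4. The other member takes the alkyne `[CH:1]#[C:4]C(F)(F)F`, with the trifluoromethyl group on C4. The sulfur partner stays the same.

Two bonds form: C2-C1 and O8-C4. C2-S9 drops to a single bond. C1-C4 is drawn triple on one side and double on the other. The product holds a five-membered ring. I place the change now. The varied group sits on C4, an atom that gains a bond. C1 stands next to that atom.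

What does this group do to the barrier? Does it touch O8-C4 alone, or C2-C1 as well? I settle the terms: energies are given in electronic energy at ωB97M-V/def2-TZVP//B3LYP-D3(BJ)/def2-SVP in the gas phase and a barrier is counted from the separated molecules, unless something else is named. I set the two members side by side: from the trifluoromethyl member to the hydroxymethyl member the barrier in electronic energy above the separated molecules at ωB97M-V/def2-TZVP//B3LYP-D3(BJ)/def2-SVP in the gas phase goes down by 2.5 kcal/mol, from 20.6 kcal/mol to 18.1 kcal/mol.

Now I look at each saddle point. By bond order is meant the Wiberg bond order in the IAO basis, by charge the IAO charge, at B3LYP-D3(BJ)/def2-SVP. I check the position on the path: the transition state is early in both members. I also check the overall progress: the two members are about the same in the mean share of their change in bond order that the two forming bonds have made and the charge on C2, all at the transition state.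

I commit to the varied atom and take O8-C4 now. Which new bond has come further in the hydroxymethyl member? At the transition state of the hydroxymethyl member, O8-C4 is less advanced than C2-C1. How evenly do the bonds change in each member? The synchronicity at the transition state of the hydroxymethyl member, 0.68, is smaller than that at the transition state of the trifluoromethyl member, 0.89.

Next I check the alkyne carbons. At the varied atom, the charge on C4 at the transition state of the hydroxymethyl member, 0.04 e, is more positive than that at the transition state of the trifluoromethyl member, -0.03 e. At its neighbour, the charge on C1 at the transition state of the trifluoromethyl member, -0.21 e, is more positive than that at the transition state of the hydroxymethyl member, -0.24 e. Where does the step end? The reaction energy in electronic energy between the separate, relaxed molecules of the two sides at ωB97M-V/def2-TZVP//B3LYP-D3(BJ)/def2-SVP in the gas phase for the hydroxymethyl member, -55.0 kcal/mol, is higher than that for the trifluoromethyl member, -56.9 kcal/mol.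

O8 remains, the partner of C4 in the new bond. The charge on O8 at the transition state of the hydroxymethyl member, -0.74 e, is more negative than that at the transition state of the trifluoromethyl member, -0.68 e. Does the charge on O8 go along with the barrier in this pair?

In this pair the lower barrier in electronic energy above the separated molecules at ωB97M-V/def2-TZVP//B3LYP-D3(BJ)/def2-SVP in the gas phase goes with the more negative charge on O8 at the transition state.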